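`CC[C:1]([CH:8]=[CH2:4])=[CH2:3].O=C[C:7](F)=[CH2:5]>>CC[C:1]1=[CH:8][CH2:4][C@@:7](F)(C=O)[CH2:5][CH2:3]1`

`Cl[C:1]([CH:8]=[CH2:4])=[CH2:3].O=C[C:7](F)=[CH2:5]>>O=C[C@@:7]1(F)[CH2:4][CH:8]=[C:1](Cl)[CH2:3][CH2:5]1`

Read from left to right, both reactions drawn here are of one class: each is a Diels-Alder reaction.

The single change between the two structures lies on C1 of the diene: the ethyl member carries an ethyl group there, and the chloro member carries a chlorine atom. In each diene the carbon chain runs from the methylene end C3 through C1 and C8 to the methylene end C4, with C1-C3 and C4-C8 drawn as double bonds. The dienophile is the same molecule in both members, an aldehyde: C7 bears a fluorine atom and the formyl group and is double-bonded to the methylene carbon C5. In both reactions C4-C7 and C3-C5 form as new bonds. The drawings show no bond that breaks. C1-C3, C4-C8 and C7-C5 each drop to a single bond, and C8-C1 rises to a double bond. C1 itself forms no new bond, and the changed group stands next to C3, an atom of the new bond C3-C5. Each product is a cyclohexene whose six-membered ring runs through C1, C8, C4, C7, C5 and C3. In it, C1 keeps the ethyl group or the chlorine atom, and C7 keeps the fluorine atom and the formyl group.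

The level B3LYP-D3(BJ)/def2-SVP and the gas phase apply to every barrier here; gaps of 1.0 kcal/mol or less are left uncalled; each structure is optimised at B3LYP-D3(BJ)/def2-SVP, and the harmonic frequencies are computed on it at the same level; either member's barrier starts from the separated molecules; for the free energies every molecule counts as an ideal gas at 1 atm and 298.15 K; from two separated molecules a barrier in free energy also counts the free motion that is lost when the two move as one at the saddle point, which the electronic energy leaves out. Each member's transition state is the exo one; the endo paths are not compared here. The ethyl member's barrier stands at 9.5 kcal/mol and the chloro member's at 9.9 kcal/mol in electronic energy; at 0.4 kcal/mol apart the two are too close to call. In free energy, the ethyl member has a barrier of 23.0 kcal/mol and the chloro member one of 24.3 kcal/mol; the gap is 1.3 kcal/mol, and the lower barrier is the ethyl member's. The barriers move by +13.5 kcal/mol for the ethyl member and by +14.4 kcal/mol for the chloro member between electronic energy and free energy: the gap (the chloro member's barrier less the ethyl member's) goes from +0.4 kcal/mol to +1.3 kcal/mol and so moves by 0.9 kcal/mol. With 3,914 pairs of 4,151 reactions of this class counted, a barrier's move has a median size of 15.0 kcal/mol, a gap's move one of 0.3 kcal/mol, and eight of ten gaps move by no more than 0.7 kcal/mol; where the gap is called in electronic energy, in 2,277 pairs, the order holds in free energy in 2,023, turns in 1 and is too close to call in 253; this pair is among those counted. As for a further pair of this class, the gap in electronic energy stands for the gap in free energy, give or take 0.7 kcal/mol in eight cases of ten; a barrier by itself moves by 15.0 kcal/mol in the median, at least twice as far as a gap (0.3 kcal/mol); what is counted is what the change of the kind of energy does to a pair's gap, not the error of the harmonic treatment. With 0.9 kcal/mol, the move of this pair's gap lies beyond the allowance of 0.7 kcal/mol; the order of the two is too close to call in electronic energy and called in free energy, with the ethyl member the lower.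

How often such an estimate holds was counted on some computed cases of the class; for further cases it may hold less often.

The electronic barriers are better taken from ωB97M-V/def2-TZVP, which on the same geometries gives 17.2 kcal/mol for the ethyl member and 17.6 kcal/mol for the chloro member.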